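How high is the barrier of this step, and how far does the number differ from level to level?

Start from the drawing: `C/[N+:5]([O-:9])=[CH:6]/C1CC1.C/[CH:7]=[CH:3]\CC#N>>C[N:5]1[O:9][C@@H:7](C)[C@@H:3](CC#N)[C@@H:6]1C1CC1`. On the left, N5 carries a methyl group and a formal positive charge, O9 carries a formal negative charge, and C6, double-bonded to N5, carries a cyclopropyl group. In the partner, C3 and C7 are the two alkene carbons: C7 carries a methyl group, and C3 carries a methylene group joined to a cyano group.

The step drawn here, read from left to right, is a 1,3-dipolar cycloaddition of a nitrone to an alkene.

Reading the two sides, C6-C3 forms and O9-C7 forms, while C6-N5 drops to a single bond and C3-C7 drops to a single bond. The product holds N5, O9, C7, C3 and C6 in a ring of five atoms.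

The saddle point, endo in shape, and the minima on both sides were optimised at B3LYP-D3(BJ)/def2-SVP in gas phase. Every other level is a single point on those geometries. So there are two questions for you: how high is the barrier at each level, and how far does each number stand from that of the geometry's own level?

Take the geometry's own level first. The level is B3LYP-D3(BJ)/def2-SVP in the gas phase, the energies are given in electronic energy and a barrier is counted from the separated molecules, unless something else is named. For this saddle point the calculation gives a barrier that comes to 7.8 kcal/mol in electronic energy above the separated molecules at B3LYP-D3(BJ)/def2-SVP in the gas phase.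

The single point with the dispersion term taken away has a barrier that comes to 19.0 kcal/mol in electronic energy above the separated molecules at B3LYP/def2-SVP//B3LYP-D3(BJ)/def2-SVP in the gas phase. Keep the dispersion term and change the basis set, and the result is a barrier that comes to 14.0 kcal/mol in electronic energy above the separated molecules at B3LYP-D3(BJ)/def2-TZVP//B3LYP-D3(BJ)/def2-SVP in the gas phase. Another functional with that basis set brings a barrier that comes to 12.0 kcal/mol in electronic energy above the separated molecules at PBE0-D3(BJ)/def2-TZVP//B3LYP-D3(BJ)/def2-SVP in the gas phase. The next single point returns a barrier that comes to 12.1 kcal/mol in electronic energy above the separated molecules at M06-2X/6-311+G(d,p)//B3LYP-D3(BJ)/def2-SVP in the gas phase. The remaining one yields a barrier that comes to 13.0 kcal/mol in electronic energy above the separated molecules at ωB97M-V/def2-TZVP//B3LYP-D3(BJ)/def2-SVP in the gas phase.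

Now the whole step, from the separated molecules to the ring. The geometry's own level has a -32.2 kcal/mol reaction energy in electronic energy between the separate, relaxed molecules of the two sides at B3LYP-D3(BJ)/def2-SVP in the gas phase. The single points, in the same order, start with a -22.8 kcal/mol reaction energy in electronic energy between the separate, relaxed molecules of the two sides at B3LYP/def2-SVP//B3LYP-D3(BJ)/def2-SVP in the gas phase and a -24.4 kcal/mol reaction energy in electronic energy between the separate, relaxed molecules of the two sides at B3LYP-D3(BJ)/def2-TZVP//B3LYP-D3(BJ)/def2-SVP in the gas phase. Then come a -33.3 kcal/mol reaction energy in electronic energy between the separate, relaxed molecules of the two sides at PBE0-D3(BJ)/def2-TZVP//B3LYP-D3(BJ)/def2-SVP in the gas phase and a -37.2 kcal/mol reaction energy in electronic energy between the separate, relaxed molecules of the two sides at M06-2X/6-311+G(d,p)//B3LYP-D3(BJ)/def2-SVP in the gas phase. The remaining one is a -36.8 kcal/mol reaction energy in electronic energy between the separate, relaxed molecules of the two sides at ωB97M-V/def2-TZVP//B3LYP-D3(BJ)/def2-SVP in the gas phase.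

That leaves your second question, the barriers set against the geometry's own level. The dispersion term comes first: at B3LYP-D3(BJ)/def2-SVP, in electronic energy, the D3(BJ) dispersion term lowers the barrier, counted from the separated molecules, by 11.2 kcal/mol. Next, with B3LYP-D3(BJ)/def2-SVP as the reference, B3LYP-D3(BJ)/def2-TZVP//B3LYP-D3(BJ)/def2-SVP gives a barrier, counted from the separated molecules, that is 6.2 kcal/mol higher, in electronic energy in the gas phase. In the same way, with B3LYP-D3(BJ)/def2-SVP as the reference, PBE0-D3(BJ)/def2-TZVP//B3LYP-D3(BJ)/def2-SVP gives a barrier, counted from the separated molecules, that is 4.2 kcal/mol higher, in electronic energy in the gas phase. Then, with B3LYP-D3(BJ)/def2-SVP as the reference, M06-2X/6-311+G(d,p)//B3LYP-D3(BJ)/def2-SVP gives a barrier, counted from the separated molecules, that is 4.3 kcal/mol higher, in electronic energy in the gas phase. Finally, with B3LYP-D3(BJ)/def2-SVP as the reference, ωB97M-V/def2-TZVP//B3LYP-D3(BJ)/def2-SVP gives a barrier, counted from the separated molecules, that is 5.2 kcal/mol higher, in electronic energy in the gas phase.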